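The question is which bonds change in the step `C[CH:4]=[O:1].C[C:9](C)(C)[O:2]O>>C[C@@H:4]([O:1][C:9](C)(C)C)[O:2]O` and where its barrier stands among the steps of its class. Sorted by what happens to the bonds, this step stands with steps that start from two molecules, from a public data set, recomputed alike, in which likewise two carbon-oxygen bonds form, a carbon-oxygen bond breaks and a carbon-oxygen double bond becomes a single bond. In the steps of one class the same bonds change and the same ones share an atom; the members have at most 10 non-hydrogen atoms. The carbonyl carbon C4 of acetaldehyde carries a methyl group and a hydrogen, and O1 is its carbonyl oxygen. In tert-butyl hydroperoxide, C9 is a quaternary carbon with three methyl groups, and its fourth bond goes to O2, the inner oxygen of the hydroperoxide group. O2 is bonded in turn to the terminal oxygen, which bears the hydrogen. The step joins the two molecules into one. The hydroperoxide oxygen O2 attaches to the carbonyl carbon, and O2-C4 forms. The carbonyl oxygen O1 takes up the tert-butyl carbon, and C9-O1 forms. C9-O2 breaks, and C4-O1 drops to a single bond. At the saddle point the reacting atoms C4, O1, C9 and O2 form a ring of four atoms. In the product, C4 bears the methyl group, its hydrogen, a tert-butoxy group through O1 and a hydroperoxy group through O2, and it is a stereocentre, drawn as one enantiomer. On geometries from B3LYP-D3(BJ)/def2-SVP throughout: electronic energies in the gas phase, with barriers from the separated molecules. Between B3LYP/def2-SVP and B3LYP-D3(BJ)/def2-SVP this step's barrier moves by -5.3 kcal/mol: from 56.9 kcal/mol to 51.6 kcal/mol. Eight of ten of the 102 steps of its class computed alike show a move between -6.0 kcal/mol and -3.7 kcal/mol, with a median of -4.5 kcal/mol: this step lies inside that span. What to allow for on a next step of this class computed alike: 1.5 kcal/mol around the barrier at B3LYP/def2-SVP with the class's median added, as in eight of ten or more of these steps. With nothing added this step's barrier at B3LYP/def2-SVP lies 5.3 kcal/mol from the one at B3LYP-D3(BJ)/def2-SVP; the class's median brings it to 52.4 kcal/mol, which is 0.8 kcal/mol off: within the allowance. This step is itself among the 102 steps counted.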